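The bond that has to be made in `C/[N:6]=[CH:2]/[CH-:5][N+:4]#[C:7]c1ccc(Cl)cc1>>C[n:6]1[cH:2][cH:5][n:4][c:7]1-c1ccc(Cl)cc1` is C7-N6, and none of the drawn bonds has to break. The drawn order of other bonds has to change as well. On the left C2-N6 is a double bond, and in a Kekulé drawing of the ring on the right it drops to a single bond. C5-C2 is a single bond on the left and rises to a double bond in that same drawing. C7-N4 is drawn triple on the left and double on the right. The step drawn here, read from left to right, is a ring closure of a C-imidoyl nitrile ylide to an imidazole.

The drawing deserves a careful reading, atom by atom. N6 carries the methyl group on both sides of the arrow, and C7 carries the chlorophenyl ring on both sides. C5 holds one hydrogen and the formal negative charge, and N4 holds the formal positive charge. Read along the chain, the atoms run N6, C2, C5, N4, C7, and the two ends of that chain are the atoms to be joined. The imidazole on the right has a five-membered ring, with the methyl group on one nitrogen and the chlorophenyl ring on the carbon between the two nitrogens.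

A drawing carries connectivity alone, and a sceptic wants numbers for the rest. In what follows, unless the sentence names something else, read every energy as electronic energy at B3LYP-D3(BJ)/def2-SVP in the gas phase and every barrier as measured from the minimum at the reactant end of the path. For the bonds, bond orders are Wiberg bond orders in the IAO basis and charges are IAO charges.

The saddle point of the C7-N6 closure is the next thing to pin down. Where does the transition state lie? The transition state comes at 7% of the stretch of the path in which the bonds change. How high is it? The calculation finds a barrier of 2.1 kcal/mol above the minimum at the reactant end of the path, in electronic energy at B3LYP-D3(BJ)/def2-SVP in the gas phase. Beside it stands a barrier of 2.7 kcal/mol above the minimum at the reactant end of the path, in electronic energy at ωB97M-V/def2-TZVP//B3LYP-D3(BJ)/def2-SVP in the gas phase. How much of its bond order has C7-N6 gained at that saddle point? At the transition state the forming bond stands at 7% of its change in bond order; under 40% counts as early and over 60% as late, so it is early; the per cent of the stretch measures something else, the place on the way. Along the path the bonds change in one stage.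

Now the pair C7 and N6 deserves a closer look along the path. How far apart are these two atoms past the saddle point? At 25% of the stretch of the path in which the bonds change, the electronic energy at B3LYP-D3(BJ)/def2-SVP in the gas phase is 1.5 kcal/mol above the minimum at the reactant end of the path, with C7-N6 at 2.44 Å (bond order 0.26). And what of the same pair further on? At 75% of that stretch the energy is -22.0 kcal/mol, with C7-N6 at 1.75 Å (bond order 0.90). At 75% of that stretch the path is not yet at its end: the energy there lies 36.4 kcal/mol above the minimum at the product end of the path. The calculation adds a reaction energy of -58.4 kcal/mol between the minima at the two ends of the path, in electronic energy at B3LYP-D3(BJ)/def2-SVP in the gas phase. With the geometries unchanged, a better level, ωB97M-V/def2-TZVP, gives this step a reaction energy of -66.1 kcal/mol.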